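As drawn, `C1CC1[C:5]([CH:8]=[CH2:1])=[O:9]` carries a cyclopropyl ring on the carbonyl carbon C5, which is also bonded to O9 and to the vinyl carbon C8; the terminal methylene C1 bears hydrogens alone. Its partner `C1C[CH:7]=[CH:4]1` is a four-membered ring in which C4 and C7 share the double bond and are tied back through two methylene groups. To reach `C1CC1[C:5]1=[CH:8][CH2:1][C@H:4]2CC[C@H:7]2[O:9]1`, C1-C4 forms and O9-C7 forms, C8-C5 rises to a double bond, and C1-C8, C5-O9 and C4-C7 each drop to a single bond. The reacting atoms close a ring of six at the transition state, and the path treated is the exo one.

The forecaster reasoned that the ketone would be the electron-poor four-atom component, with the cyclopropyl group expected to work weakly against that. The forecaster judged that an alkene without a donor group should pair only moderately with it. The small ring was expected to make the alkene cheaper to deform, while turning the ketone into its reactive shape should carry a small cost. For the reaction energy the forecaster argued that two pi bonds would be exchanged for two sigma bonds, and that C4 and C7 should shed ring tension on becoming saturated, though the fused product was expected to keep some of it.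

A word on convention comes before any energy: what follows is electronic energy at ωB97M-V/def2-TZVP on geometries from B3LYP-D3(BJ)/def2-SVP in the gas phase wherever nothing else is named, with each barrier counted from the separated molecules. For the saddle point the calculation gives a barrier in electronic energy above the separated molecules at ωB97M-V/def2-TZVP//B3LYP-D3(BJ)/def2-SVP in the gas phase that comes to 21.5 kcal/mol. Concerning this height, the blind forecast of 23.0 kcal/mol for the barrier in electronic energy above the separated molecules at ωB97M-V/def2-TZVP//B3LYP-D3(BJ)/def2-SVP in the gas phase was 1.5 kcal/mol too high, which counts as a hit. Across the step the computed balance is a reaction energy in electronic energy between the separate, relaxed molecules of the two sides at ωB97M-V/def2-TZVP//B3LYP-D3(BJ)/def2-SVP in the gas phase that comes to -32.8 kcal/mol. The blind forecast of -34.0 kcal/mol for the reaction energy in electronic energy between the separate, relaxed molecules of the two sides at ωB97M-V/def2-TZVP//B3LYP-D3(BJ)/def2-SVP in the gas phase was 1.2 kcal/mol too low, which counts as a hit.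

The same saddle point carries other values when only the level is exchanged: the barrier in electronic energy above the separated molecules in the gas phase, always with the saddle point and the minima on both sides as optimised at B3LYP-D3(BJ)/def2-SVP, comes to 14.9 kcal/mol at B3LYP-D3(BJ)/def2-SVP, 21.3 kcal/mol at M06-2X/def2-TZVP, 15.9 kcal/mol at PBE0-D3(BJ)/def2-TZVP, 18.9 kcal/mol at ωB97X-D/def2-SVP and 21.5 kcal/mol at ωB97M-V/def2-TZVP. Referred to the geometry's own level, in electronic energy in the gas phase, the change from B3LYP-D3(BJ)/def2-SVP to PBE0-D3(BJ)/def2-TZVP//B3LYP-D3(BJ)/def2-SVP moves the barrier, counted from the separated molecules, by 0.9 kcal/mol, which counts as about the same. With the second functional, in electronic energy in the gas phase, the change from B3LYP-D3(BJ)/def2-SVP to ωB97X-D/def2-SVP//B3LYP-D3(BJ)/def2-SVP raises the barrier, counted from the separated molecules, by 4.0 kcal/mol. Finally, in electronic energy in the gas phase, the change from B3LYP-D3(BJ)/def2-SVP to M06-2X/def2-TZVP//B3LYP-D3(BJ)/def2-SVP raises the barrier, counted from the separated molecules, by 6.4 kcal/mol.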